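Which bonds have to change in `CC[C@@:4]1(c2cccc(Cl)c2)[CH2:2][C:3](=O)[O:7]1>>CC[C:4](c1cccc(Cl)c1)=[CH2:2].O=[C:3]=[O:7]`, and how high is the barrier of that step?

As drawn, from left to right, this step is a loss of carbon dioxide from a beta-lactone ([2+2] cycloreversion to an alkene).

C2-C3 and C4-O7 are the two bonds that break. C2-C4 rises to a double bond, and O7-C3 rises to a double bond as well. All four of these bonds sit in one place in the reactant, a ring of four atoms that reads C4, C2, C3, O7 going round. As drawn, each of the four ring bonds is a single bond.

Now take the ring atoms one at a time. C3 is the carbonyl carbon of the lactone: it bears a doubly bonded oxygen outside the ring, and within the ring it is joined to C2 and O7. O7 is the ring oxygen, joined to C3 and C4. C2 is a methylene group, with two hydrogens, lying between C3 and C4. C4 carries four different groups: O7, C2, an ethyl group and a chlorophenyl ring, whose chlorine stands meta to the ring carbon attached to C4. C4 is drawn as a stereocentre with a defined configuration.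

The bonds from C4 to the ethyl group and to the chlorophenyl ring stay as drawn, and so do the two hydrogens on C2 and the chlorine. Every atom is drawn without a formal charge on both sides, and one molecule gives two.

The alkene holds the new double bond C2-C4: C2 now bears two hydrogens, and C4 the ethyl group and the chlorophenyl ring, so C4 is no longer a stereocentre. The second product is carbon dioxide, in which C3 holds O7 and the former carbonyl oxygen by two double bonds.

B3LYP-D3(BJ)/def2-SVP for energies, geometries and harmonic frequencies alike, an ideal gas at 298.15 K and 1 atm; in this class one molecule passes through the saddle point, and barriers count from the reactant at its lowest located minimum. The Gibbs free energy of activation is the electronic barrier plus the changes in zero-point energy and thermal enthalpy, plus the entropy term, which is minus the temperature times the change in entropy. In electronic energy 33.2 kcal/mol, in free energy 29.9 kcal/mol: this reaction's correction comes to -3.3 kcal/mol. The entropy term alone comes to -1.5 kcal/mol: a single molecule keeps its translation and nearly all its rotation on the way to the saddle point. Four in five of 170 counted reactions of the class show a correction from -3.4 kcal/mol to -2.3 kcal/mol, median -2.9 kcal/mol; here it lies inside that range. Taking 2.9 kcal/mol off the electronic barrier of each of these reactions gave the one in free energy to within 0.6 kcal/mol in at least four cases in five: the margin to keep. Here: 33.2 kcal/mol less 2.9 kcal/mol leaves 30.3 kcal/mol, against 29.9 kcal/mol computed: 0.4 kcal/mol apart, inside the margin.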